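Look at what sits on the reacting atoms of `[CH2:3]=[N+:2]=[N-:6].C[C:8](CO)=[CH2:5]>>C[C@@:8]1(CO)[CH2:3][N:2]=[N:6][CH2:5]1`. On the left you have diazomethane: C3 is a methylene carbon with its two hydrogens, joined to N2, and N2 is joined to the terminal nitrogen N6. What sits on the two nitrogens? No carbon group at all, only the formal charges as drawn, plus on N2 and minus on N6. The other molecule is an alkene with two unlike ends. C8 carries a methyl group and a hydroxymethyl group, while C5 is a plain methylene end. The hydroxyl group stands one carbon away from C8 and bears no label.

Now, which bonds must change? Trace the labels into the product, and you find C3 bonded to C8 and N6 bonded to C5. So the C3-C8 bond forms and the N6-C5 bond forms, and those are the two new bonds. C3-N2 drops to a single bond, and C8-C5 drops to a single bond. N2-N6 is drawn double on both sides of the arrow.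

What do you get? You get `C[C:8]1(CO)[CH2:3][N:2]=[N:6][CH2:5]1`, a ring that runs C8, C3, N2, N6, C5 and back to C8. Both substituents stay on C8, which is now a quaternary carbon, and the two nitrogens stand between two methylene groups. Notice the orientation: the carbon of diazomethane joins the substituted end C8, and the terminal nitrogen joins the methylene end C5. Does any hydrogen move? No: C3 and C5 each keep their two hydrogens as drawn. And how many atoms take part? At the saddle point the reacting atoms form a ring of five atoms: C3, N2, N6, C5 and C8.

No structure was relaxed in a solvent: each number there rests on single points at the gas-phase geometries and is set against the gas phase; energies are electronic, at B3LYP-D3(BJ)/def2-SVP, the barrier counted from the complex of the two partners; 0.5 kcal/mol or less counts as about the same. The calculation gives this cycloaddition a barrier of 19.9 kcal/mol in the gas phase. For acetonitrile, the conductor-like model raises the barrier by 0.4 kcal/mol; SMD lowers it by 0.1 kcal/mol: both count as about the same as in the gas phase. For toluene, the conductor-like model raises the barrier by 0.3 kcal/mol; SMD lowers it by 0.2 kcal/mol: both count as about the same as in the gas phase. In the conductor-like model the barrier comes out about the same in acetonitrile and in toluene: 0.1 kcal/mol apart. By charge is meant the IAO charge. The labelled atoms are C3, N2 and N6 of diazomethane and C8 and C5 of the alkene, where the C3-C8 and N6-C5 bonds form and the C3-N2 and C8-C5 bonds each drop to a single bond. At the transition state the labelled atoms bear 0.28 e less charge, signs aside, than at the reactant end of the path. In every 100 steps computed alike whose labelled atoms bear over 0.10 e less charge, signs aside, at the transition state, acetonitrile in the conductor-like model lowers the barrier in 31, raises it in 33 and leaves it about the same in 36: this step belongs to the 36 with about the same barrier; in SMD acetonitrile leaves this step's barrier about the same.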